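The groups around the reacting atoms can be read directly from the drawing. In the six-membered ring of `C[c:2]1[n:3][cH:1][cH:6][n:9][n:8]1`, C2 carries the methyl group and stands between the ring nitrogens N3 and N8. At the opposite side of the ring, C6 carries a hydrogen and has C1 and N9 as its neighbours. In `[CH2:7]=[CH:10]C(F)(F)F`, C10 carries the trifluoromethyl group and C7 is the unsubstituted methylene end of the double bond. The step as drawn is `C[c:2]1[n:3][cH:1][cH:6][n:9][n:8]1.FC(F)(F)[CH:10]=[CH2:7]>>C[C@:2]12[N:3]=[CH:1][C@H:6]([N:9]=[N:8]1)[CH2:7][C@H:10]2C(F)(F)F`.

The step drawn here, read from left to right, is a Diels-Alder reaction of an azine with an alkene.

Two bonds form, C2-C10 and C6-C7. In the drawn product, C2 and C6 are bridgeheads joined by three bridges: N8 and N9, N3 and C1, and C10 and C7. The methyl group stays on C2, and the trifluoromethyl group stays on C10, now a ring atom next to C2. C10-C7 drops to a single bond, as do the ring bonds C2-N3, C2-N8, N9-C6 and C1-C6. N8-N9 and N3-C1 each rise to a double bond.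

Before any calculation, the forecaster reasoned that no intermediate would be needed. Both new bonds should form through a single cyclic transition state, so the path should run in one stage. The forecaster judged the ring to be electron-poor. It expected the trifluoromethyl group to drain the alkene, so the orbital match between the partners should be weak and the barrier should be raised. Counting from the complex should add a further climb out of the complexation energy. The forecaster reasoned that C2 would be the most electrophilic ring terminus but that its partner C10 would be the less nucleophilic alkene carbon, a ranking of the alkene carbons that is probably mistaken, since the trifluoromethyl group tends to make C7 the more electron-poor end. It expected C6-C7 to run ahead of C2-C10 because C7, on that doubtful ranking, should be the more nucleophilic alkene end, and because C6 should be the less encumbered ring terminus. The forecaster judged the reaction thermodynamically modest, so the transition state should lie in the central region of the path, neither very early nor very late.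

Now to the calculation. What follows is electronic energy at B3LYP-D3(BJ)/def2-SVP in the gas phase wherever nothing else is named, with each barrier counted from the complex of the two partners. The charges are IAO charges and the bond orders are of Wiberg's kind, in the IAO basis.

The measure to watch along the path is the distance across each of the two pairs of atoms that the product joins, with its bond order beside it. At 4% of the stretch of the path in which the bonds change the electronic energy at B3LYP-D3(BJ)/def2-SVP in the gas phase is 10.8 kcal/mol above the complex of the two partners, with C2-C10 at 2.66 Å (bond order 0.05), C6-C7 at 2.57 Å (0.06).

The same two pairs deserve a second look in the middle of the stretch. At 51% of that stretch the energy is 23.7 kcal/mol, with C2-C10 at 2.24 Å (bond order 0.34), C6-C7 at 2.07 Å (0.42). At 51% of that stretch the path is not yet at its end: the energy there lies 33.0 kcal/mol above the minimum at the product end of the path. The calculation gives a reaction energy of -9.3 kcal/mol in electronic energy between the minima at the two ends of the path at B3LYP-D3(BJ)/def2-SVP in the gas phase.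

Where does the transition state lie? The transition state comes at 52% of the stretch of the path in which the bonds change. The blind forecast that the transition state would be central holds: judged by how far the bond changes have come, the transition state is central.

How high is that saddle point? In the calculation, the climb to it comes to a barrier of 23.8 kcal/mol in electronic energy above the complex of the two partners at B3LYP-D3(BJ)/def2-SVP in the gas phase. Beside it stands a barrier of 26.0 kcal/mol in electronic energy above the complex of the two partners at ωB97M-V/def2-TZVP//B3LYP-D3(BJ)/def2-SVP in the gas phase. On the height of the climb, the blind forecast of 28.0 kcal/mol for the barrier in electronic energy above the complex of the two partners at B3LYP-D3(BJ)/def2-SVP in the gas phase came out 4.2 kcal/mol too high.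

A further measure of progress belongs to each new bond. C6-C7 is half changed at 55% of the stretch of the path in which the bonds change, and C2-C10 is half changed at 61% of that stretch. Turning to the sequence, the blind forecast that C6-C7 would change before C2-C10 along the path has the numbers leaning in its favour: they put C6-C7 ahead, though not by enough on every measure for a firm call. The forecast that the path would run in one stage holds: along the path the bonds change in one stage.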